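Faced with `c1(ccccc1)CC[C@@H]([OH:7])C1=CC(c2c(cccc2)C1=O)=O.N(c1cc[n+:6]([C:5](=O)C)cc1)(C)C.C([O-:8])(=O)C(C)C>>c1cccc(c1)CC[C@@H]([O:7][C:5](C)=O)C1C(=O)c2c(C(C=1)=O)cccc2.C(=O)(C(C)C)[OH:8].c1[n:6]ccc(N(C)C)c1`, the forecaster pictured a tightly bound ion pair in the gas phase. The change drawn is an acyl transfer from an acyl pyridinium ion to an alcohol, with a carboxylate taking the proton. The forecaster saw the drawings, the changing bonds, the method and what was asked, but no number.

How high should the barrier be? The forecaster expected the isobutyrate to be held near the cation by Coulomb attraction. It reasoned that some of this electrostatic stabilisation should be given up as the charge was neutralised. The forecaster argued that the isobutyrate should be poised to take the proton, and it judged the acyl pyridinium a strong electrophile. The dimethylamino group was thought to donate into the ring, which was thought to stabilise the cation and make it somewhat less electrophilic. That donation should also make the pyridine a less eager leaving group. The forecaster assumed that O7 should be slightly less nucleophilic and that its proton should be slightly more acidic, with the secondary carbon and the electron-poor quinone ring beside it. The forecaster inferred a barrier height from these effects.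

How long should the changing bonds be at the transition state? The forecaster expected the transition state to resemble the formation of the tetrahedral adduct. It reasoned that attack on the carbonyl should need substantial bond formation, so O7-C5 should be longer than a normal single bond. The forecaster argued that a bare alkoxide-like oxygen would be poorly stabilised, so proton transfer should run alongside or ahead. It expected H7 to be roughly shared between O7 and O8, with O7-H7 stretched.

How high is the barrier? The energies and structures were obtained with a neural network potential, OrbMol v2. The potential was fitted to ωB97M-V/def2-TZVPD. A small network trained on like steps at the potential's target DFT level corrected the electronic energies. The scale is gas-phase electronic energy, from the reactant-side minimum; in that minimum the molecules form one complex. The calculation arrives at an 8.3 kcal/mol barrier. The blind forecast of 13.0 kcal/mol for the barrier proved 4.7 kcal/mol too high. The step as a whole has a -21.3 kcal/mol reaction energy from start to end of the path, where the products stay together as one complex. Just one starting conformer and arrangement of the partners was followed.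

How far have the changing bonds come at the saddle point? Wiberg bond orders were taken from GFN2-xTB. Around C5, the optimised structure has O7-C5 with a bond order of 0.36 at the saddle and C5-N6 with a bond order of 0.82. Around H7 stand O7-H7 with a bond order of 0.44 and H7-O8 with a bond order of 0.39.

And the distances? The link to the leaving nitrogen N6 shows C5-N6 of length 1.45 Å at the reactant end and a C5-N6 distance of 1.53 Å in the transition state. The receiving oxygen O8 shows H7-O8 of length 0.98 Å at the product end of the path and an H7-O8 distance of 1.24 Å in the transition structure.

What of the attacking oxygen? Its new bond to C5 shows O7-C5 measuring 1.36 Å at the product end of the path and an O7-C5 distance of 1.92 Å in the transition state. The guess of 1.70 Å for O7-C5 proved 0.22 Å too short.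

The proton's former partner O7 shows O7-H7 at 1.01 Å at the path's reactant end and an O7-H7 distance of 1.18 Å in the transition state. The forecast of 1.20 Å for O7-H7 lay 0.02 Å too long. Zero-point energy is not part of the electronic energies, and a hydrogen moves in this step. At the end of this path the pyridine has left the carbon; a shallow tetrahedral adduct on the way is not ruled out at the reference level.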